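`COC(=O)[C:3](C(C)=O)=[N+:5]=[N-:6].C/[CH:1]=[CH:7]\[N+](=O)[O-]`

I start with the ring of the reacting atoms at the saddle point: five atoms, C3, N5, N6, C1 and C7. Now the step as drawn: `COC(=O)[C:3](C(C)=O)=[N+:5]=[N-:6].C/[CH:1]=[CH:7]\[N+](=O)[O-]>>COC(=O)[C@:3]1(C(C)=O)[N:5]=[N:6][C@@H:1](C)[C@H:7]1[N+](=O)[O-]`. As drawn, from left to right, this step is a 1,3-dipolar cycloaddition of a diazo compound to an alkene.

I read the partners. C3 is the diazo carbon. It carries an ester group and an acetyl group, and it is joined to N5, which is joined to the end nitrogen N6. On the other partner, C1 carries a methyl group and C7 carries a nitro group. Two bonds form: C3-C7 and N6-C1. C3-N5 drops to a single bond. C7-C1 drops to a single bond. Both partners end up in one molecule, and the drawn product holds a ring with both nitrogens in it.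

That settles the atoms. Two questions stay open. How high is the saddle point above the separated partners? How much energy lies between the two sides? And a third one: how far do these numbers differ from level to level?

I take the saddle point and the minima on both sides as optimised at B3LYP-D3(BJ)/def2-SVP. That is the geometry's own level. Every other level here is a single point on those geometries.

One convention for the energies: unless the sentence names something else, read every energy as electronic energy at B3LYP-D3(BJ)/def2-SVP in the gas phase and every barrier as measured from the separated molecules.

I begin at the geometry's own level. The calculation gives an 18.1 kcal/mol barrier above the separated molecules, in electronic energy at B3LYP-D3(BJ)/def2-SVP in the gas phase. Between the two sides it has a reaction energy of -21.1 kcal/mol between the separate, relaxed molecules of the two sides, in electronic energy at B3LYP-D3(BJ)/def2-SVP in the gas phase.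

Next I change the basis set. What comes out at B3LYP-D3(BJ)/6-31G(d)? This single point yields a 17.0 kcal/mol barrier above the separated molecules, in electronic energy at B3LYP-D3(BJ)/6-31G(d)//B3LYP-D3(BJ)/def2-SVP in the gas phase. For the two sides, I write down a reaction energy of -22.9 kcal/mol between the separate, relaxed molecules of the two sides, in electronic energy at B3LYP-D3(BJ)/6-31G(d)//B3LYP-D3(BJ)/def2-SVP in the gas phase.

One more level remains, with another functional and another basis set. What comes out at M06-2X/def2-TZVP? Computed on the same structures, the step has a 26.0 kcal/mol barrier above the separated molecules, in electronic energy at M06-2X/def2-TZVP//B3LYP-D3(BJ)/def2-SVP in the gas phase. For the two sides, I note a reaction energy of -21.5 kcal/mol between the separate, relaxed molecules of the two sides, in electronic energy at M06-2X/def2-TZVP//B3LYP-D3(BJ)/def2-SVP in the gas phase.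

Now I set this barrier beside the one I began with. Going from B3LYP-D3(BJ)/def2-SVP to M06-2X/def2-TZVP//B3LYP-D3(BJ)/def2-SVP, in electronic energy in the gas phase, raises the barrier, counted from the separated molecules, by 7.9 kcal/mol.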